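`C=C[N:3]=[N+:2]=[N-:9].CO[C:1]1=[CH:8]CCC1=O>>C=C[N:3]1[N:2]=[N:9][C@@H:8]2CCC(=O)[C@:1]12OC`

`CC[N:3]=[N+:2]=[N-:9].CO[C:1]1=[CH:8]CCC1=O>>CC[N:3]1[N:2]=[N:9][C@@H:8]2CCC(=O)[C@:1]12OC`

Read from left to right, both reactions drawn here are of one class: each is a 1,3-dipolar cycloaddition of an azide to an alkene.

The single change between the two structures is the group on N3: a vinyl group in the vinyl member, an ethyl group in the ethyl member. Each azide is a chain of three nitrogen atoms, N3, N2 and N9, with the formal positive charge on N2 and the formal negative charge on N9. The alkene partner is the same in both reactions: a cyclopentenone, that is, a five-membered carbon ring with a ketone group and a double bond between C1 and C8. C1 carries a methoxy group and stands next to the ketone carbon; C8 carries one hydrogen. Two bonds form, N3-C1 and N9-C8. C1-C8 drops to a single bond, N3-N2 drops to a single bond, and no single bond breaks. The changed group is attached directly to N3, an atom that gains a bond, and its own carbon atoms take part in neither new bond. Each product is bicyclic: a triazoline ring of five atoms, N3, N2, N9, C8 and C1, with a double bond between N2 and N9, is fused along C1-C8 to the carbon ring, which keeps its ketone group.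

One set of geometries, from B3LYP-D3(BJ)/def2-SVP, serves both levels; all barriers here are electronic energies in the gas phase; which barrier is the lower is said only for gaps over 1.0 kcal/mol; a barrier means, for both members, the height above the separated molecules.

At M06-2X/def2-TZVP, the vinyl member has a barrier of 21.6 kcal/mol and the ethyl member one of 22.8 kcal/mol; between the two lies a gap of 1.2 kcal/mol, the vinyl member being the lower.

At ωB97M-V/def2-TZVP the calculation gives 18.8 kcal/mol for the vinyl member and 19.6 kcal/mol for the ethyl member; at 0.8 kcal/mol apart the two are too close to call.

The change from M06-2X/def2-TZVP to ωB97M-V/def2-TZVP moves the vinyl member's barrier by -2.8 kcal/mol and the ethyl member's by -3.2 kcal/mol; the gap between the two, counted as the ethyl member's barrier less the vinyl member's, changes from +1.2 kcal/mol to +0.8 kcal/mol, by 0.4 kcal/mol.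

Across 648 counted pairs of 640 reactions in this class, by size, the median move is 2.3 kcal/mol for a barrier and 0.2 kcal/mol for a gap, and eight gaps of ten move by 0.4 kcal/mol or less; among the 374 pairs with a called gap at M06-2X/def2-TZVP the order is the same at ωB97M-V/def2-TZVP for 353, the other way round for none and too close to call for 21; the count takes in this pair too.

Where a further pair of the class comes in, the gap at ωB97M-V/def2-TZVP is usually found within 0.4 kcal/mol of the gap at M06-2X/def2-TZVP; the barriers themselves move at least twice as far: 2.3 kcal/mol in the median against 0.2 kcal/mol; what is counted is what the change of level does to a pair's gap, not the error of either level.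

With 0.4 kcal/mol, the move of this pair's gap lies within the allowance of 0.4 kcal/mol; the order of the two is called at M06-2X/def2-TZVP and too close to call at ωB97M-V/def2-TZVP.

How often such an estimate holds was counted on some computed cases of the class; for further cases it may hold less often.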